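Take the reaction as drawn and read off which groups sit at the reacting atoms: `CC(C)/[CH:1]=[S+:4]/[O-:6].Clc1cccc([CH:5]=[CH2:8])c1>>CC(C)[C@@H:1]1[S:4][O:6][CH2:8][C@H:5]1c1cccc(Cl)c1`. As drawn, from left to right, this step is a 1,3-dipolar cycloaddition of a sulfine (a thiocarbonyl oxide) to an alkene.

What do you see on the sulfine? Its carbon, C1, bears an isopropyl group and one hydrogen, and a double bond joins it to S4. S4 carries the positive formal charge, and O6, singly bonded to S4, carries the negative one. That chain of three atoms, C1, S4 and O6, is the part of this molecule that reacts.

Now the alkene. Which end carries what? C5 bears one hydrogen and a benzene ring, and that ring has a chlorine meta to the point of attachment. C8 is the methylene end, with two hydrogens and no other group. The isopropyl group and the chlorine stand outside the bonds that change.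

So which bonds change? Two bonds form, one at each end of the three-atom chain. C1-C5 forms, joining the carbon with the isopropyl group to the carbon with the benzene ring. O6-C8 forms, joining the oxygen to the methylene end. C1-S4 drops to a single bond, and C5-C8 drops to a single bond. S4-O6 is drawn single on both sides.

What is new in the product? A saturated ring of five atoms, with sulfur and oxygen as neighbours in it and no formal charge left. C1 and C5 are now adjacent stereocentres, each drawn with a defined configuration.

On geometries from B3LYP-D3(BJ)/def2-SVP throughout: electronic energies in the gas phase, with barriers from the separated molecules. The path computed for this step runs through the exo saddle point, though the endo one is lower in energy. From B3LYP-D3(BJ)/def2-SVP to ωB97M-V/def2-TZVP this step's barrier goes from 7.3 kcal/mol to 18.7 kcal/mol: by +11.4 kcal/mol. In its class, 423 steps computed alike, the same change comes to +11.7 kcal/mol in the median and to between +10.7 kcal/mol and +12.6 kcal/mol in eight of ten: this step lies inside that span. A next step of this class computed alike: its barrier at B3LYP-D3(BJ)/def2-SVP plus the class's median, give or take 1.0 kcal/mol, is what to expect at ωB97M-V/def2-TZVP: it held in eight of ten or more of these steps. This step's own sum, 19.0 kcal/mol, misses its barrier at ωB97M-V/def2-TZVP by 0.3 kcal/mol: within the allowance.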